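The reaction `F/[CH:3]=[CH:9]/[CH:2]=[CH2:4].COc1ccccc1[CH:8]=[O:6]>>COc1ccccc1[C@@H:8]1[C@H:3](F)[CH:9]=[CH:2][CH2:4][O:6]1` has to make two new bonds, C3-C8 and C4-O6. C3 is the end of the diene that carries the fluorine, C4 is its methylene end, C8 is the carbonyl carbon of the aldehyde and O6 its oxygen. In the same step C8-O6, C3-C9 and C2-C4 each drop to a single bond and C9-C2 rises to a double bond, so a six-membered ring closes through C8, C3, C9, C2, C4 and O6. Two members of this reaction differ in one group alone. The diene `[CH2:4]=[CH:2]/[CH:9]=[CH:3]/F` meets `COc1ccccc1[CH:8]=[O:6]`, with a 2-methoxyphenyl group on C8, in one member and `N#Cc1cccc([CH:8]=[O:6])c1`, with a 3-cyanophenyl group on C8, in the other. The varied group thus sits directly on an atom that gains a bond, and O6, the partner of the other new bond, is bonded to that same atom. What does this exchange do to the barrier? Does the response appear at C3-C8, on the substituted carbon, or at C4-O6? Do the two new bonds keep pace with each other in both members?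

Unless something else is named, an energy here is an electronic energy at ωB97M-V/def2-TZVP on geometries from B3LYP-D3(BJ)/def2-SVP in the gas phase and a barrier is counted from the separated molecules. In the calculation, from the 3-cyanophenyl member to the 2-methoxyphenyl member the barrier in electronic energy above the separated molecules at ωB97M-V/def2-TZVP//B3LYP-D3(BJ)/def2-SVP in the gas phase goes up by 2.2 kcal/mol, from 24.3 kcal/mol to 26.5 kcal/mol. At the transition state of each member the reacting atoms form a ring of six atoms, endo in both. By bond order is meant the Wiberg bond order in the IAO basis, by charge the IAO charge, at B3LYP-D3(BJ)/def2-SVP.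

The group stands on C8. The bond to look at next is C3-C8. The optimised structure of the 2-methoxyphenyl member has lengths of 2.12 Å for C3-C8 and 1.90 Å for C4-O6 at the transition state of the 2-methoxyphenyl member, and the 3-cyanophenyl member shows lengths of 2.09 Å for C3-C8 and 1.95 Å for C4-O6 at the transition state of the 3-cyanophenyl member. Across the reacting atoms, the two members are about the same in the C3-C8 distance, the charge on C3, the charge on C4, the charge on C8 and the charge on O6, all at the transition state. The remaining new bond ends on O6, the atom bonded to C8, and there C4-O6 at the transition state of the 2-methoxyphenyl member, 1.90 Å, is shorter than that bond at the transition state of the 3-cyanophenyl member, 1.95 Å. How evenly do the two new bonds develop? C4-O6 and C3-C8 are about equally far along at the transition state of the 2-methoxyphenyl member, and C4-O6 and C3-C8 are about equally far along at the transition state of the 3-cyanophenyl member. As for the position along the path, the transition state is central in both members. Where does the step end? The reaction energy in electronic energy between the separate, relaxed molecules of the two sides at ωB97M-V/def2-TZVP//B3LYP-D3(BJ)/def2-SVP in the gas phase for the 3-cyanophenyl member, -25.2 kcal/mol, and that for the 2-methoxyphenyl member, -24.9 kcal/mol, are about the same. One comparison of the two barriers remains: the barrier in electronic energy above the separated molecules at B3LYP-D3(BJ)/def2-SVP in the gas phase for the 2-methoxyphenyl member, 20.9 kcal/mol, is higher than that for the 3-cyanophenyl member, 18.4 kcal/mol.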